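What can be read off the drawing before any energy is asked for? In `[Cl-:4].N#C[CH2:9][Br:3]>>N#C[CH2:9][Cl:4].[Br-:3]` the reacting carbon C9 is a methylene carbon. It carries two hydrogens, a cyano group and Br3. The other partner is a bare anion, `[Cl-:4]`. The Cl4-C9 bond forms and the C9-Br3 bond breaks, and the products are `N#CCCl` and `[Br-]`.

How high should such a step lie? The forecaster reasoned that the cyano group on the reacting carbon would spread the negative charge building up at the saddle point. It thought that this slender, linear group would leave the approach opposite the leaving halide open. The forecaster judged that bromide, with its long and weak bond to carbon, should depart easily. The forecaster argued that the well-solvated chloride would have to give up part of its solvation, and that this should keep the climb from vanishing. For the energy of the whole step, the forecaster expected the stronger new bond to carbon to pull toward the products. It reasoned that the change of free anion would pull the other way, and that the bond gain should prevail.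

An energy means nothing until its convention is fixed: the level is ωB97M-V/def2-TZVP//B3LYP-D3(BJ)/ma-def2-SVP (with p functions on hydrogen) in a conductor-like polarizable continuum model of acetonitrile and the energies are given in electronic energy, unless something else is named; a barrier is counted from the separated molecules; the geometries were optimised in that medium too. With that settled, the saddle point stands at a 16.1 kcal/mol barrier in electronic energy above the separated molecules at ωB97M-V/def2-TZVP//B3LYP-D3(BJ)/ma-def2-SVP (with p functions on hydrogen) in a conductor-like polarizable continuum model of acetonitrile. On the height of the step, the blind forecast of 13.0 kcal/mol for the barrier in electronic energy above the separated molecules at ωB97M-V/def2-TZVP//B3LYP-D3(BJ)/ma-def2-SVP (with p functions on hydrogen) in a conductor-like polarizable continuum model of acetonitrile was 3.1 kcal/mol too low. What do the two sides differ by? The exchange comes with a -5.7 kcal/mol reaction energy in electronic energy between the separate, relaxed molecules of the two sides at ωB97M-V/def2-TZVP//B3LYP-D3(BJ)/ma-def2-SVP (with p functions on hydrogen) in a conductor-like polarizable continuum model of acetonitrile. The blind forecast of -3.0 kcal/mol for the reaction energy in electronic energy between the separate, relaxed molecules of the two sides at ωB97M-V/def2-TZVP//B3LYP-D3(BJ)/ma-def2-SVP (with p functions on hydrogen) in a conductor-like polarizable continuum model of acetonitrile was 2.7 kcal/mol too high.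

From where else can the same saddle point be counted? The two partners form a complex, and from that zero the calculation finds a 19.9 kcal/mol barrier in electronic energy above the complex of the two partners at ωB97M-V/def2-TZVP//B3LYP-D3(BJ)/ma-def2-SVP (with p functions on hydrogen) in a conductor-like polarizable continuum model of acetonitrile.

What remains to be known is how the number depends on the level applied to the same structures: keeping the structures of the saddle point and of the minima on both sides as B3LYP-D3(BJ)/ma-def2-SVP (with p functions on hydrogen) gave them, the barrier in electronic energy above the separated molecules in a conductor-like polarizable continuum model of acetonitrile is 13.1 kcal/mol at B3LYP-D3(BJ)/ma-def2-SVP (with p functions on hydrogen), 12.3 kcal/mol at PBE0-D3(BJ)/def2-TZVP, 18.1 kcal/mol at ωB97X-D/def2-TZVP and 16.1 kcal/mol at ωB97M-V/def2-TZVP.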